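Which orientation of the terminal alkyne gives the lower barrier when it adds across the two ends of the charged partner?

In `COC(=O)[N-:8][N+:1](C)=[CH2:5]` the methylene end C5 is doubly bonded to N1, and N1 bears a methyl group and a formal positive charge. N1 is joined to N8, which bears a formal negative charge and the methyl ester group of a carbamate. In `c1coc(C[C:2]#[CH:3])n1` the triple bond joins C3, which bears a hydrogen, to C2, which bears a methylene bridge to the oxazole ring.

Two bonds form on each path, and the paths differ in which alkyne carbon goes to which end. On the path called substituted carbon at nitrogen, C5-C3 and N8-C2 form: `COC(=O)[N-:8][N+:1](C)=[CH2:5].c1coc(C[C:2]#[CH:3])n1>>COC(=O)[N:8]1[N:1](C)[CH2:5][CH:3]=[C:2]1Cc1ncco1`. On the path called substituted carbon at carbon, C5-C2 and N8-C3 form: `COC(=O)[N-:8][N+:1](C)=[CH2:5].c1coc(C[C:2]#[CH:3])n1>>COC(=O)[N:8]1[N:1](C)[CH2:5][C:2](Cc2ncco2)=[CH:3]1`. On both paths C5-N1 drops to a single bond and the triple bond of the alkyne becomes a double bond. The substituted carbon C2 ends up bonded to N8 in `COC(=O)[N:8]1[C:2](Cc2ncco2)=[CH:3][CH2:5][N:1]1C` and to C5 in `COC(=O)[N:8]1[CH:3]=[C:2](Cc2ncco2)[CH2:5][N:1]1C`. Each product holds a five-membered ring. N1 and N8 carry no formal charge there.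

The forecaster reasoned that the positive N1 would make C5 the electrophilic end and that N8 would stay the nucleophilic end. It thought that the alkyl bridge on C2 would make C3 the site that an electrophile prefers and C2 the site that receives a nucleophile. It reasoned that the polarities would match with C5 bonding to C3 and N8 to C2. The forecaster judged that the ester group on N8 would work against this pairing. It thought that the electronic matching should outweigh that effect. The forecaster expected that the substituted carbon at nitrogen path would have the lower barrier, and it guessed a figure for the gap.

Unless the sentence names something else, read every energy as electronic energy at ωB97M-V/def2-TZVP on geometries from B3LYP-D3(BJ)/def2-SVP in the gas phase and every barrier as measured from the separated molecules. The blind forecast that the substituted carbon at nitrogen path would have the lower barrier holds: the barrier in electronic energy above the separated molecules at ωB97M-V/def2-TZVP//B3LYP-D3(BJ)/def2-SVP in the gas phase on the substituted carbon at carbon path, 5.7 kcal/mol, is higher than that on the substituted carbon at nitrogen path, 4.2 kcal/mol. On the size of the gap, the blind forecast of 2.0 kcal/mol for the gap by which the substituted carbon at nitrogen path would lie below the other, both barriers taken in electronic energy above the separated molecules at ωB97M-V/def2-TZVP//B3LYP-D3(BJ)/def2-SVP in the gas phase, came out 0.5 kcal/mol too large, which counts as a hit.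

The substituted carbon at nitrogen path is favoured over the substituted carbon at carbon path, of the paths computed. In numbers, the barrier in electronic energy above the separated molecules at ωB97M-V/def2-TZVP//B3LYP-D3(BJ)/def2-SVP in the gas phase of the substituted carbon at nitrogen path lies 1.5 kcal/mol below that of the substituted carbon at carbon path.

What sets the two transition states apart? Bond orders are Wiberg bond orders in the IAO basis and charges are IAO charges, at B3LYP-D3(BJ)/def2-SVP. The transition state is early in both paths. The two paths are about the same in the mean share of their change in bond order that the two forming bonds have made and the charge on C5, all at the transition state.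

The next question is the balance between the two forming bonds. The synchronicity at the transition state of the substituted carbon at nitrogen path, 0.81, is smaller than that at the transition state of the substituted carbon at carbon path, 0.96. For the pair C5-C2 and N8-C3, C5-C2 and N8-C3 are about equally far along at the transition state of the substituted carbon at carbon path.

The charges on the ring atoms come next. Here one finds N8 with a charge of -0.32 e at the transition state of the substituted carbon at nitrogen path, C3 with a charge of -0.26 e and C2 with a charge of 0.03 e. The rival saddle point shows N8 with a charge of -0.30 e at the transition state of the substituted carbon at carbon path, C2 with a charge of -0.10 e and C3 with a charge of -0.16 e.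

Two comparisons remain, one on the products and one on the barriers from the functional of the geometries. The reaction energy in electronic energy between the separate, relaxed molecules of the two sides at ωB97M-V/def2-TZVP//B3LYP-D3(BJ)/def2-SVP in the gas phase on the substituted carbon at carbon path, -68.0 kcal/mol, is higher than that on the substituted carbon at nitrogen path, -70.3 kcal/mol. The barrier in electronic energy above the separated molecules at B3LYP-D3(BJ)/def2-SVP in the gas phase on the substituted carbon at carbon path, 0.2 kcal/mol, is higher than that on the substituted carbon at nitrogen path, -2.4 kcal/mol.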